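The bonds to be made and broken are read off `CCO[C:5](C)=[O:2].[H][H]>>CCO[CH:5](C)[OH:2]`: C5-Ha and O2-Hb form, Hb-Ha breaks, and C5-O2 drops to a single bond. Steps of two public data sets, computed anew, with the same pattern of forming, breaking and order-changing bonds between the same elements make up its class. The left side holds two neutral molecules. One of them, `CCO[C:5](C)=[O:2]`, is ethyl acetate, an ester. Its carbonyl carbon C5 has three neighbours: a methyl group, the doubly bonded oxygen O2, and the ethoxy oxygen, which leads through a methylene group to a terminal methyl group. C5 carries no hydrogen. O2 is bonded to C5 alone and carries no hydrogen either. The other molecule, `[H][H]`, is dihydrogen: the two atoms Ha and Hb joined by a single bond, with no further substituent on either. Its two atoms part company in this step, Ha going to the carbon end of the carbonyl group and Hb to the oxygen end. The methyl group on C5 and the whole ethoxy group stay as drawn, and none of their bonds appears among those that change. No atom is lost and no formal charge appears on either side, so two molecules become one. At the saddle point the reacting atoms C5, O2, Hb and Ha form a ring of four atoms. The product, `CCO[CH:5](C)[OH:2]`, is a hemiacetal: C5 now bears Ha, the hydroxyl oxygen O2, the methyl group and the ethoxy oxygen, and O2 bears Hb. Both barriers are electronic energies in the gas phase, counted from the separated molecules, on geometries from B3LYP-D3(BJ)/def2-SVP. At B3LYP/def2-SVP this step's barrier is 69.8 kcal/mol, at B3LYP-D3(BJ)/def2-SVP 67.6 kcal/mol: a move by -2.2 kcal/mol. Of its class 44 steps are computed alike: for them that move has a median of -2.2 kcal/mol, and eight of ten lie between -2.7 kcal/mol and -1.7 kcal/mol: this step lies inside that span. Add the class's median to a barrier at B3LYP/def2-SVP: in eight of ten or more of these steps the sum lay within 0.5 kcal/mol of the barrier at B3LYP-D3(BJ)/def2-SVP; on a next step of the class allow for as much. For this step the sum is 67.6 kcal/mol and the barrier at B3LYP-D3(BJ)/def2-SVP 67.6 kcal/mol: 0.0 kcal/mol apart, within the allowance; without the median added the miss is 2.2 kcal/mol; this step is itself among the 44 steps counted.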